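We have two molecules on the board, and we start with what sits on the atoms that react: `FC(F)(F)/[CH:8]=[CH:6]/[CH:4]=[O:2].CCS[CH:5]=[CH2:9]>>CCS[C@H:5]1[O:2][CH:4]=[CH:6][C@@H:8](C(F)(F)F)[CH2:9]1`. In the first molecule O2 is double-bonded to C4, C4 is joined to C6, and C6 is double-bonded to C8, the carbon that bears the trifluoromethyl group. In the second molecule the ethylthio group sits on C5, and its double-bond partner C9 is a methylene end.

As drawn, from left to right, this step is a hetero-Diels-Alder reaction of a heterodiene with an alkene. Two bonds form, C8-C9 and O2-C5. C8-C6, C4-O2 and C9-C5 each drop to a single bond, and C6-C4 rises to a double bond. At the saddle point the reacting atoms form a ring of six atoms, and the shape is endo, with ethylthio as the reference group.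

The saddle point and the minima on both sides are optimised at B3LYP-D3(BJ)/def2-SVP, and every other level we write up is a single point on those structures. How high does the saddle point stand, and how far does that figure differ from level to level? What does each level give for the reaction energy?

For our board, unless something else is named, barriers are counted from the separated molecules and given in electronic energy, in the gas phase, at B3LYP-D3(BJ)/def2-SVP. We begin at the level of the geometry, where the calculation gives a barrier of 4.3 kcal/mol at B3LYP-D3(BJ)/def2-SVP in the gas phase, in electronic energy, above the separated molecules. Now we go through the other levels, one name after another. We write down a barrier of 14.8 kcal/mol at B3LYP/6-31G(d)//B3LYP-D3(BJ)/def2-SVP in the gas phase, in electronic energy, above the separated molecules. Beside it goes a barrier of 8.2 kcal/mol at M06-2X/6-31G(d)//B3LYP-D3(BJ)/def2-SVP in the gas phase, in electronic energy, above the separated molecules. The next line on the board carries a barrier of 8.8 kcal/mol at ωB97X-D/def2-SVP//B3LYP-D3(BJ)/def2-SVP in the gas phase, in electronic energy, above the separated molecules. Then we add a barrier of 13.4 kcal/mol at ωB97X-D/def2-TZVP//B3LYP-D3(BJ)/def2-SVP in the gas phase, in electronic energy, above the separated molecules. The list closes with a barrier of 12.5 kcal/mol at ωB97M-V/def2-TZVP//B3LYP-D3(BJ)/def2-SVP in the gas phase, in electronic energy, above the separated molecules.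

Now the two ends of the step, the separate molecules on the left and the product on the right. We start again at the level of the geometry, with a reaction energy of -35.8 kcal/mol at B3LYP-D3(BJ)/def2-SVP in the gas phase, in electronic energy, between the separate, relaxed molecules of the two sides. In the same order we note a reaction energy of -27.8 kcal/mol at B3LYP/6-31G(d)//B3LYP-D3(BJ)/def2-SVP in the gas phase, in electronic energy, between the separate, relaxed molecules of the two sides. Then comes a reaction energy of -42.3 kcal/mol at M06-2X/6-31G(d)//B3LYP-D3(BJ)/def2-SVP in the gas phase, in electronic energy, between the separate, relaxed molecules of the two sides. The calculation continues with a reaction energy of -41.2 kcal/mol at ωB97X-D/def2-SVP//B3LYP-D3(BJ)/def2-SVP in the gas phase, in electronic energy, between the separate, relaxed molecules of the two sides. Our list also takes a reaction energy of -33.7 kcal/mol at ωB97X-D/def2-TZVP//B3LYP-D3(BJ)/def2-SVP in the gas phase, in electronic energy, between the separate, relaxed molecules of the two sides. It ends with a reaction energy of -35.8 kcal/mol at ωB97M-V/def2-TZVP//B3LYP-D3(BJ)/def2-SVP in the gas phase, in electronic energy, between the separate, relaxed molecules of the two sides.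

We return to the saddle point and set each barrier against the one at the level of the geometry, keeping the order of our list. Taking the first entry, with B3LYP-D3(BJ)/def2-SVP as the reference, B3LYP/6-31G(d)//B3LYP-D3(BJ)/def2-SVP gives a barrier, counted from the separated molecules, that is 10.5 kcal/mol higher, in electronic energy in the gas phase. For the second entry, with B3LYP-D3(BJ)/def2-SVP as the reference, M06-2X/6-31G(d)//B3LYP-D3(BJ)/def2-SVP gives a barrier, counted from the separated molecules, that is 3.9 kcal/mol higher, in electronic energy in the gas phase. On the third line, with B3LYP-D3(BJ)/def2-SVP as the reference, ωB97X-D/def2-SVP//B3LYP-D3(BJ)/def2-SVP gives a barrier, counted from the separated molecules, that is 4.5 kcal/mol higher, in electronic energy in the gas phase. On the fourth line, with B3LYP-D3(BJ)/def2-SVP as the reference, ωB97X-D/def2-TZVP//B3LYP-D3(BJ)/def2-SVP gives a barrier, counted from the separated molecules, that is 9.1 kcal/mol higher, in electronic energy in the gas phase. And for the entry that closes the list, with B3LYP-D3(BJ)/def2-SVP as the reference, ωB97M-V/def2-TZVP//B3LYP-D3(BJ)/def2-SVP gives a barrier, counted from the separated molecules, that is 8.2 kcal/mol higher, in electronic energy in the gas phase.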